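`CC(=O)O[C:8]([CH:5]=[CH2:4])=[CH2:6].O=C1NC(=O)[CH:7]=[CH:2]1`

Both reactions share one dienophile, `O=C1C=CC(=O)N1`, and one four-carbon diene chain, C4, C5, C8 and C6. The acetoxy member is drawn as `CC(=O)O[C:8]([CH:5]=[CH2:4])=[CH2:6].O=C1NC(=O)[CH:7]=[CH:2]1>>CC(=O)O[C:8]1=[CH:5][CH2:4][C@H:2]2C(=O)NC(=O)[C@H:7]2[CH2:6]1`, and the methyl member as `C[C:8]([CH:5]=[CH2:4])=[CH2:6].O=C1NC(=O)[CH:7]=[CH:2]1>>C[C:8]1=[CH:5][CH2:4][C@@H:2]2C(=O)NC(=O)[C@@H:7]2[CH2:6]1`. In each, C2 and C7 of the dienophile bond to the two ends of the chain, and two bonds form: C4-C2 and C6-C7.

What differs? One group, on C8: the acetoxy group in `[CH2:4]=[CH:5][C:8](=[CH2:6])OC(C)=O`, the methyl group in `[CH2:4]=[CH:5][C:8](=[CH2:6])C`. C8 is an inner carbon of the diene and forms no new bond itself. It is joined directly to C6, an atom that takes up a new bond, while C5 lies between it and C4. What does this exchange do to the barrier, to the two new bonds at the transition state, and to the energy at the end of the path?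

How high is the barrier with each group? Unless something else is named, an energy here is an electronic energy at ωB97M-V/def2-TZVP on geometries from B3LYP-D3(BJ)/def2-SVP in the gas phase, and a barrier is counted from the separated molecules. Each member's transition state is the exo one; the endo paths are not compared here. In the calculation, going from the methyl member to the acetoxy member lowers the barrier in electronic energy above the separated molecules at ωB97M-V/def2-TZVP//B3LYP-D3(BJ)/def2-SVP in the gas phase by 3.2 kcal/mol, from 15.4 kcal/mol to 12.2 kcal/mol.

Does C6-C7, the new bond beside the substituted carbon, stand apart from C4-C2 at the transition state? Among the computed distances, C6-C7 at the transition state of the methyl member, 2.26 Å, is shorter than C4-C2, 2.30 Å, and C4-C2 at the transition state of the acetoxy member, 2.29 Å, and C6-C7, 2.27 Å, are about the same.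

The bond orders are of Wiberg's kind, in the IAO basis, at B3LYP-D3(BJ)/def2-SVP. How far has each new bond come within each member? At the transition state of the methyl member, C6-C7 and C4-C2 are about equally far along, and C6-C7 and C4-C2 are about equally far along at the transition state of the acetoxy member. Set side by side, the two members are about the same in the C4-C2 distance, the C6-C7 distance, the share of its change in bond order that C4-C2 has made and the share of its change in bond order that C6-C7 has made, all at the transition state.

Where on the path do the two transition states lie? The transition state is early in both members.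

Where does each reaction end? The products are `CC(=O)O[C:8]1=[CH:5][CH2:4][C@H:2]2C(=O)NC(=O)[C@H:7]2[CH2:6]1` and `C[C:8]1=[CH:5][CH2:4][C@@H:2]2C(=O)NC(=O)[C@@H:7]2[CH2:6]1`. In both, C5-C8 rises to a double bond, while C4-C5, C8-C6 and C2-C7 drop to single bonds. Comparing the two ends of the path, the reaction energy in electronic energy between the separate, relaxed molecules of the two sides at ωB97M-V/def2-TZVP//B3LYP-D3(BJ)/def2-SVP in the gas phase for the acetoxy member, -52.9 kcal/mol, is lower than that for the methyl member, -49.1 kcal/mol.

Back at the barrier, the barrier in electronic energy above the separated molecules at B3LYP-D3(BJ)/def2-SVP in the gas phase for the methyl member, 8.8 kcal/mol, is higher than that for the acetoxy member, 6.7 kcal/mol.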